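The bonds to be made and broken stand in `[C-:6]#[O+:4].C[N:1](C)[C:7]#N>>C[N:1](C)[C:6](=[O:4])[C:7]#N`: C6-C7 forms, N1-C6 forms, and N1-C7 breaks. C6-O4 is drawn triple on the left and double on the right. Let us read the drawing slowly. On the left, N1 and C7 are neighbours, and C6 is bonded to O4 alone. On the right, C6 carries N1, C7 and O4, and N1 and C7 are no longer bonded to each other. N1 keeps its two methyl groups on both sides of the arrow, and C7 keeps its nitrogen. So one carbon has to end up between two atoms that start out joined.

The calculation locates a saddle point for this step in the gas phase, and there three of the four labelled atoms form a ring, with a bond that changes lying outside it. That saddle point and the minima on both sides were optimised at B3LYP-D3(BJ)/def2-SVP. Every other level on our board is a single point on those geometries, and we hold each one against this starting level.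

How high does the saddle point lie above the separated molecules? And how far does that figure differ when we change the level and leave every structure where it stands?

We need an energy now. What follows is electronic energy at B3LYP-D3(BJ)/def2-SVP in the gas phase wherever nothing else is named, with each barrier counted from the separated molecules. We begin with the level of the geometries, and we write down a 56.2 kcal/mol barrier in electronic energy above the separated molecules at B3LYP-D3(BJ)/def2-SVP in the gas phase.

Next comes B3LYP/def2-SVP, a single point on those same structures. Here we write down a 59.4 kcal/mol barrier in electronic energy above the separated molecules at B3LYP/def2-SVP//B3LYP-D3(BJ)/def2-SVP in the gas phase. Going from B3LYP-D3(BJ)/def2-SVP to B3LYP/def2-SVP//B3LYP-D3(BJ)/def2-SVP, in electronic energy in the gas phase, raises the barrier, counted from the separated molecules, by 3.3 kcal/mol.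

Now we take M06-2X/def2-TZVP, again on the same structures. The calculation arrives at a 66.5 kcal/mol barrier in electronic energy above the separated molecules at M06-2X/def2-TZVP//B3LYP-D3(BJ)/def2-SVP in the gas phase. Going from B3LYP-D3(BJ)/def2-SVP to M06-2X/def2-TZVP//B3LYP-D3(BJ)/def2-SVP, in electronic energy in the gas phase, raises the barrier, counted from the separated molecules, by 10.3 kcal/mol.

One column remains on the board, and there we enter a 65.3 kcal/mol barrier in electronic energy above the separated molecules at ωB97M-V/def2-TZVP//B3LYP-D3(BJ)/def2-SVP in the gas phase. Going from B3LYP-D3(BJ)/def2-SVP to ωB97M-V/def2-TZVP//B3LYP-D3(BJ)/def2-SVP, in electronic energy in the gas phase, raises the barrier, counted from the separated molecules, by 9.2 kcal/mol.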